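`Br[c:6]1o[cH:7][cH:4][cH:5]1.FC(F)[CH:1]=[O:3]`

If I swap the group on the aldehyde, what happens to its cycloaddition with the bromofuran?

Let us begin with the single change: the group on C1 is difluoromethyl in one member and dimethoxymethyl in the other. The difluoromethyl reaction, as drawn, is `Br[c:6]1o[cH:7][cH:4][cH:5]1.FC(F)[CH:1]=[O:3]>>FC(F)[C@H:1]1[C@:6]2(Br)O[C@@H:7]([CH:4]=[CH:5]2)[O:3]1`. The dimethoxymethyl member has the same diene, `Brc1ccco1`, and takes `COC(C=O)OC` as its partner.

Now read the labels. C6 carries the bromine and C7 sits on the other side of the ring oxygen. Two bonds form: C6-C1 and C7-O3. The varied group therefore stands directly on an atom that gains a bond, and its neighbour O3 gains one too.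

That leaves some open questions. How high is the barrier in each member? What happens at C6-C1, the bond on the carbon that carries the group? What happens at C7-O3, on the oxygen of the same carbonyl? And where does each step end?

Energies come in here. The setting, unless another is named: electronic energy, ωB97M-V/def2-TZVP//B3LYP-D3(BJ)/def2-SVP, the gas phase, with a barrier measured from the separated molecules. Moving along the pair, from the difluoromethyl member to the dimethoxymethyl member the barrier in electronic energy above the separated molecules at ωB97M-V/def2-TZVP//B3LYP-D3(BJ)/def2-SVP in the gas phase goes up by 2.8 kcal/mol, from 18.4 kcal/mol to 21.2 kcal/mol.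

Next, look at each transition state. In both members the reacting atoms form a ring of six atoms, and the shape is endo. Where on the path does each one stand? The transition state is central in both members.

Take C6-C1, then C7-O3, and ask how long each is and how far each has come. Bond orders are Wiberg bond orders in the IAO basis, at B3LYP-D3(BJ)/def2-SVP. For these two bonds in the two members, the two members are about the same in the C6-C1 distance, the C7-O3 distance, the share of its change in bond order that C6-C1 has made and the share of its change in bond order that C7-O3 has made, all at the transition state.

Now follow the step to its end, using the difluoromethyl product `FC(F)[C@@H:1]1[O:3][C@@H:7]2[CH:4]=[CH:5][C@@:6]1(Br)O2`. C5-C4 rises to a double bond, while C6-C5, C4-C7 and C1-O3 each drop to a single bond. How do the two members compare at this end point? The reaction energy in electronic energy between the separate, relaxed molecules of the two sides at ωB97M-V/def2-TZVP//B3LYP-D3(BJ)/def2-SVP in the gas phase for the difluoromethyl member, -5.0 kcal/mol, is lower than that for the dimethoxymethyl member, -2.1 kcal/mol.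

To see how far the effect hangs on the method, look at the two barriers once more: the barrier in electronic energy above the separated molecules at B3LYP-D3(BJ)/def2-SVP in the gas phase for the dimethoxymethyl member, 19.9 kcal/mol, is higher than that for the difluoromethyl member, 16.4 kcal/mol.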